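For the step `n1cccc([C@@]2(/C(S)=N\C)/C(=C/C=N/O[CH2:4][C@H:9](CO)[O:8][C:1](=[O:5])C)CCCC2)c1>>C1CCC[C@@](c2cnccc2)(/C1=C/C=N/O/[CH:4]=[CH:9]\CO)/C(=N\C)S.C[C:1](=[O:8])[OH:5]`, how high does the barrier lie, and what lengths do C4-H4 and O5-H4 have at the transition state?

The forecaster pictured a concerted thermal step with O5 reaching back to take H4 from C4. It expected C9 to carry some cationic character, with cleavage of C9-O8 further along than the proton transfer. The forecaster reasoned that alkyl substitution at C9 would stabilise that charge. It argued that the hydroxymethyl group on C9 and the oxime oxygen on C4 would disfavour the same charge and offset much of that benefit. The oxygen on C4 should make H4 slightly more acidic and should donate into the forming double bond. Those two effects were thought to help a little. The forecaster concluded that the barrier should lie close to that of simple acetates. For the geometry, the proton should sit close to the centre between C4 and O5. The forecaster reasoned that a basic carbonyl oxygen pulling on a not very acidic hydrogen would give substantial transfer. It assumed a well departed leaving group as well.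

The drawing shows a loss of acetic acid from an acetate. The acetate stands on C9 through O8, and C4 carries the oxime oxygen and H4. Three drawn bonds change: O5-H4 forms, while C9-O8 and C4-H4 break. C4-C9 becomes a double bond, O8-C1 turns into a double bond, and C1-O5 falls to a single bond.

Both geometries and energies rest on a neural network potential, OrbMol v2. The potential stands in for ωB97M-V with def2-TZVPD. Each electronic energy includes a correction from a small network trained on like steps at the potential's target DFT level. The scale is gas-phase electronic energy, from the path's first minimum. The overall step carries an energy change of 5.1 kcal/mol, from one end of the path to the other, the products staying together as one complex. The calculation puts the climb at a 51.5 kcal/mol barrier. The blind forecast of 48.0 kcal/mol for the barrier lay 3.5 kcal/mol too low. The barrier is that of one starting conformer.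

Now the geometry, beginning with the heavier atoms. The carbon-oxygen bond at C9 pairs C9-O8 at 1.44 Å at the start of the path with C9-O8 measuring 2.09 Å in the transition structure. Bond orders are of Wiberg's kind, from GFN2-xTB. Around C9 the computed structure has a C9-O8 bond order of 0.28 in the transition state and a C4-C9 bond order of 1.37. The acetate carbon C1 carries a C1-O5 bond order of 1.41 and an O8-C1 bond order of 1.48. Around the moving hydrogen stand a C4-H4 bond order of 0.47 and an O5-H4 bond order of 0.34.

The carbon side of that hydrogen sets C4-H4 at 1.09 Å at the path's reactant end beside C4-H4 of length 1.30 Å at the saddle point. The guess of 1.32 Å for C4-H4 ended up 0.02 Å too long. On the oxygen side, the acid has an O5-H4 distance of 0.99 Å at the product end of the path, and the optimised saddle structure has O5-H4 of length 1.33 Å at the saddle point. The forecast of 1.28 Å for O5-H4 proved 0.05 Å too short. Zero-point energy is left out of the electronic energies, and a hydrogen moves in this step. Not drawn is a hydrogen bond at the end, from the former H4 to an imine nitrogen. A hydrogen bond that is not drawn joins a hydroxyl hydrogen to O8 at the saddle and at the end.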